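Which bonds have to be made and which broken, by atom label, in `F[C:1]F.CCOC(=O)[C:8]#[C:5]C(F)(F)F>>CCOC(=O)[C:8]1=[C:5](C(F)(F)F)[C:1]1(F)F`?

Nothing in the drawing comes apart completely. Two bonds form, C1-C8 and C1-C5, and both of them end on C1. The bond between the two alkyne carbons stays, and C8-C5 drops from a triple to a double bond.

The step drawn here, read from left to right, is an addition of a singlet carbene to an alkyne (a cyclopropene forms).

What is each reactant? One is difluorocarbene, `F[C:1]F`: its only carbon, C1, is bonded to two fluorine atoms and has no other neighbour. The other is `CCOC(=O)[C:8]#[C:5]C(F)(F)F`, an alkyne with an ester group at one end of the triple bond and a trifluoromethyl group at the other.

Which groups sit on the reacting atoms? C1 bears the two fluorine atoms. C8 bears the ester group, and its link to that group runs through the carbonyl carbon. This carbon also holds the carbonyl oxygen and the oxygen that carries the ethyl group. C5 bears the trifluoromethyl group, whose carbon holds three fluorine atoms. The two alkyne carbons therefore carry different groups, and the two forming bonds end on carbons that differ in their substituents. None of the three reacting atoms has a hydrogen on it.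

What does the product look like? The product is `CCOC(=O)[C:8]1=[C:5](C(F)(F)F)[C:1]1(F)F`, and it holds a three-membered ring with one double bond in it. C1, C5 and C8 are the atoms of that ring. C1-C8 and C1-C5 are its two new bonds, and C8-C5 is its double bond. C1 is now a ring carbon with four single bonds, two to fluorine and two to the former alkyne carbons.

What stays as it was? C8 still carries the ester group and C5 still carries the trifluoromethyl group. The two carbon-fluorine bonds at C1 are drawn unchanged, and so are the ethyl group and the carbonyl group. Every atom of the two reactants stands in the one product.

At B3LYP-D3(BJ)/def2-SVP in the gas phase: electronic energies, counted from the complex of the two partners; a bond's progress is the share made of its change in Wiberg bond order between the path's two ends. 6.1 kcal/mol is the barrier, -51.7 kcal/mol the reaction energy. The saddle point has C1-C8 at 2.73 Å (bond order 0.21) and C1-C5 at 2.12 Å (bond order 0.29).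

On the mean the two forming bonds have come 25% of their way at the saddle point; the 207 steps of its class computed alike show a median of 27%, eight of ten between 20% and 36%: this step lies inside that span. These steps split at their median reaction energy, -55.8 kcal/mol: the more downhill half has its saddle points at a median of 25%, the other half at 32%: in this class the bonds have come less far at the saddle points of the more downhill steps; this step is of the less downhill half. The 167 classes computed alike, cut in three by their median reaction energies: in the most downhill third (-107.9 kcal/mol to -35.0 kcal/mol) the classes' saddle points lie at a median of 26%, in the middle third at 39%, in the third at the uphill end (-7.8 kcal/mol to +38.4 kcal/mol) at 51%; this step's class, at -55.8 kcal/mol, is of the first third; for related steps textbooks know this direction, the more downhill the earlier the saddle point, as the Hammond postulate. In this step's class the bonds have come within 9 points of the class's median in eight of ten or more of the steps: so much to allow for on a next step of the class; less far the more downhill that next step is.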